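Start with me at the reactant end of the path, with two separate molecules in front of you. On one side you have the azide `CS(=O)(=O)N=[N+]=[N-]`, on the other the alkene `C=C(C)NC(C)=O`. Written with labels on the reacting atoms, the step as drawn is `CS(=O)(=O)[N:8]=[N+:9]=[N-:1].CC(=O)N[C:5](C)=[CH2:2]>>CC(=O)N[C@:5]1(C)[N:1]=[N:9][N:8](S(C)(=O)=O)[CH2:2]1`. What class of step is this? The step drawn here, read from left to right, is a 1,3-dipolar cycloaddition of an azide to an alkene.

Read the labels with me. Your azide is a chain of three nitrogens: N8 carries the methanesulfonyl group, N9 stands in the middle, and N1 stands at the free end. In the alkene, C2 is the methylene end, and C5 carries a methyl group and the nitrogen of the acetamide group. Now compare the two sides of the arrow. Two bonds form: N8-C2 and N1-C5. In the drawn product, N1, N9, N8, C2 and C5 make up a five-membered ring. N8-N9 drops to a single bond, and C2-C5 drops to a single bond. The double bond in that ring joins N1 and N9. The methanesulfonyl group stays on N8, and the acetamide nitrogen stays on C5.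

Numbers come next, and two conventions come with them. Unless something else is named, barriers are counted from the complex of the two partners and given in electronic energy, in the gas phase, at B3LYP-D3(BJ)/def2-SVP. Bond orders are Wiberg bond orders in the IAO basis and charges are IAO charges.

Follow N8 and C2, and N1 and C5, as you walk along the path. In the calculation, once 1% of the stretch of the path in which the bonds change lies behind, the electronic energy at B3LYP-D3(BJ)/def2-SVP in the gas phase has come to 14.9 kcal/mol above the complex of the two partners; N8-C2 measures 2.46 Å (bond order 0.06), N1-C5 measures 2.67 Å (0.04).

Where does the transition state lie? On the computed path, 40% of the stretch of the path in which the bonds change lies before the transition state. How high is it? The calculation gives a barrier of 23.7 kcal/mol above the complex of the two partners, in electronic energy at B3LYP-D3(BJ)/def2-SVP in the gas phase. Beside it stands a barrier of 27.8 kcal/mol above the complex of the two partners, in electronic energy at ωB97M-V/def2-TZVP//B3LYP-D3(BJ)/def2-SVP in the gas phase. How far have the two forming bonds come there? At the transition state the two forming bonds stand, on average, at 33% of their change in bond order; under 40% counts as early and over 60% as late, so it is early; the per cent of the stretch measures something else, the place on the way. The path runs in one stage.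

Keep your labels in view: N1 is the free end of the azide, and C5 is the carbon with the methyl group. Now take N8-C2 and N1-C5 once more. Once 73% of the stretch of the path in which the bonds change lies behind, the electronic energy at B3LYP-D3(BJ)/def2-SVP in the gas phase has come to 10.8 kcal/mol above the complex of the two partners; N8-C2 measures 1.76 Å (bond order 0.75), N1-C5 measures 1.89 Å (0.67). The point at 73% of that stretch is not the path's end: its energy stands 28.8 kcal/mol above the minimum at the product end of the path. For the whole step you have a -18.0 kcal/mol reaction energy between the minima at the two ends of the path, in electronic energy at B3LYP-D3(BJ)/def2-SVP in the gas phase.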